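Question: which bonds change in the step `O=[N:2][NH:8][CH2:9][CH2:6]O>>O=[N:2][CH2:6]O.[NH:8]=[CH2:9]`, and what correction separates the two barriers of its saddle point?

Answer: as drawn, the open chain of the reactant carries a nitroso group at one end, with N2 bearing the doubly bonded oxygen, and a hydroxyl group at the other end, on C6. N2 is joined to N8, N8 to C9 and C9 to C6; N8 bears one hydrogen, and C9 and C6 are methylene carbons. Sorted by what happens to the bonds, this step stands with steps that start from one molecule, from a public data set, recomputed at one level, in which likewise a carbon-nitrogen bond forms, a carbon-carbon bond breaks, a nitrogen-nitrogen bond breaks and a carbon-nitrogen single bond becomes a double bond. The sorting looks at the changing bonds and at which of them share an atom, at nothing beyond in the molecule; the members hold up to 9 non-hydrogen atoms.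

Of the four reacting atoms, two are nitrogens and two are carbons. The chain between C6 and N2 runs through C9 and N8, so the atoms of the new bond stand at the two ends of a four-atom stretch. C6-N2 forms. C6-C9 breaks. N8-N2 breaks. C9-N8 rises to a double bond. At the saddle point N2, N8, C9 and C6 form a ring of four atoms. One molecule gives two: `O=[N:2][CH2:6]O`, in which C6 now bears the nitroso nitrogen N2 beside its hydroxyl group, and the imine `[CH2:9]=[NH:8]`, whose double bond joins C9 to N8.

Measured from the minimum at the reactant end of the path, the two barriers share one level, B3LYP-D3(BJ)/def2-SVP, which also gave geometries and harmonic frequencies; the gas counts as ideal, 1 atm, 298.15 K; in this class one molecule passes through the saddle point. Three terms lead from the electronic barrier to the free energy of activation: zero-point energy, thermal enthalpy, and minus the temperature times the entropy, each as a change. This step's barrier goes from 76.5 kcal/mol in electronic energy to 73.0 kcal/mol in free energy: by -3.5 kcal/mol. Taken alone the entropy term amounts to -0.2 kcal/mol; with one molecule, translation is kept and rotation nearly so, and what changes is vibration. Among 55 steps of this class the correction runs from -4.3 kcal/mol to -1.0 kcal/mol in four cases of five, with -2.7 kcal/mol as its median; the step told here lies inside that range. On a further step of the class take 2.7 kcal/mol off the electronic barrier and keep a margin of 1.7 kcal/mol: that held in at least four of five counted steps. 76.5 kcal/mol less 2.7 kcal/mol leaves 73.8 kcal/mol; computed: 73.0 kcal/mol; the gap, 0.8 kcal/mol, lies inside the margin.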